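The reactant `C[CH:1]1[C:5](=O)[O:9][CH2:2]1` is a ring of four atoms: C1, C5, O9 and C2. C1 carries a methyl group and one hydrogen. C5 is a carbonyl carbon, with its second oxygen outside the ring. O9 is the ring oxygen, and C2 is a methylene group bonded to O9 and C1.

What has to happen to reach `[CH2:2]=[CH:1]C` and `O=[C:5]=[O:9]`? C1-C5 breaks and C2-O9 breaks; these are opposite sides of the ring. C1-C2 rises to a double bond, and so does C5-O9. The reacting atoms at the transition state are the four ring atoms themselves.

What would one expect from the structures alone? The forecaster reasoned that C2-O9 would be the weaker and more polar of the two breaking bonds. Stretching it should put negative charge on the oxygens and positive charge on C2, and the forecaster thought that the growing double bond to C1 would relieve the latter. The forecaster argued that lengthening C1-C5 would place charge on a carbon with no comparable help, so it expected the carbon-oxygen bond to change before the carbon-carbon bond. The forecaster assumed that both changes would belong to one continuous event with no intermediate. The forecaster judged that the products should be much more stable than the ring, so the transition state was expected to be early. For the barrier, the forecaster thought that opening the small ring would ease an otherwise costly cleavage.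

Two conventions come before any number. On energies, what follows is electronic energy at B3LYP-D3(BJ)/def2-SVP in the gas phase wherever nothing else is named, with each barrier counted from the minimum at the reactant end of the path. On bonding, the bond orders are of Wiberg's kind, in the IAO basis and the charges are IAO charges.

How do the two breaking bonds stand on the way up? The calculation gives a point on the reactant side of the summit: 26% into the stretch of the path in which the bonds change, the electronic energy at B3LYP-D3(BJ)/def2-SVP in the gas phase stands at 28.1 kcal/mol above the minimum at the reactant end of the path; C1-C5 is 1.62 Å long (bond order 0.82), C2-O9 is 1.91 Å long (0.67).

Where does the summit lie? By the calculation, the transition state comes at 53% of the stretch of the path in which the bonds change. On that position, the blind forecast that the transition state would be early does not hold: judged by how far the bond changes have come, the transition state is central.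

How high is it? The calculation gives a 40.7 kcal/mol barrier in electronic energy above the minimum at the reactant end of the path at B3LYP-D3(BJ)/def2-SVP in the gas phase. On the same geometries it gives a 44.6 kcal/mol barrier in electronic energy above the minimum at the reactant end of the path at ωB97M-V/def2-TZVP//B3LYP-D3(BJ)/def2-SVP in the gas phase. As to the height, the blind forecast of 40.0 kcal/mol for the barrier in electronic energy above the minimum at the reactant end of the path at B3LYP-D3(BJ)/def2-SVP in the gas phase came out 0.7 kcal/mol too low, which counts as a hit.

What remains of the ring on the product side? The two lengths and bond orders are again the things to look at: 76% into the stretch of the path in which the bonds change, the electronic energy at B3LYP-D3(BJ)/def2-SVP in the gas phase stands at 29.4 kcal/mol above the minimum at the reactant end of the path; C1-C5 is 2.03 Å long (bond order 0.20), C2-O9 is 2.21 Å long (0.05).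

Is there any resting place along the way? On the form of the path, the blind forecast that the path would run in one stage holds: the path has a single stage.

And the sequence of the two cleavages? At the summit itself, at the transition state, C1-C5 is less advanced than C2-O9. Along the whole path, C2-O9 reaches half of its change at 41% of the stretch of the path in which the bonds change, and C1-C5 reaches half of its change at 55% of that stretch. On the sequence, the blind forecast that C2-O9 would change before C1-C5 along the path has the numbers leaning its way: they put C2-O9 ahead, though not by enough on every measure for a firm call.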